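As drawn, the reactant `C[C@@H](O)[C@@H:6]([OH:5])[CH:8]=[O:1]` carries an aldehyde group, C8 doubly bonded to O1, directly next to the carbon C6. That carbon bears the hydrogen H6, the hydroxyl group made of O5 and H5, and a side chain consisting of a further hydroxyl-bearing carbon and a methyl group. In the product `C[C@@H](O)[C:6](=[O:5])[CH2:8][OH:1]` the carbonyl group has moved: C6 is now the ketone carbon, and C8 has become a methylene carbon with a hydroxyl group. Four bonds to hydrogen carry this exchange. C6-H6 breaks and C8-H6 forms, so that H6 passes between neighbouring carbons. O5-H5 breaks and O1-H5 forms, so that H5 passes from one oxygen to the other. Alongside, C6-O5 rises to a double bond and C8-O1 drops to a single bond. The reacting atoms form a ring of six atoms at the transition state.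

What should one expect from these structures alone? The forecaster reasoned that the passage of H5 between the two oxygens should be the easier of the two transfers. It reasoned that O1, once it holds the proton, would make C8 more ready to accept H6. The oxygen-hydrogen bonds were therefore expected to change ahead of the carbon-hydrogen bonds. The forecaster thought that both transfers would nevertheless share a single continuous passage, with no intermediate in between. The forecaster argued that the migration of H6 should govern the reaction coordinate, and that it would run between two carbons of like nature. From this the forecaster concluded that the transition state should stand in the middle of the path. The forecaster judged that an uncatalysed shift of a hydrogen between adjacent carbons would be costly, and that the side chain would do nothing to ease it.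

Two conventions are needed for following the path: unless something else is named, an energy here is an electronic energy at B3LYP-D3(BJ)/def2-SVP in the gas phase, and a barrier is counted from the minimum at the reactant end of the path, and the bond orders are of Wiberg's kind, in the IAO basis. The point to inspect at the reactant end is where H5 stands relative to O1 and where H6 stands relative to C8: 3% into the stretch of the path in which the bonds change, the electronic energy at B3LYP-D3(BJ)/def2-SVP in the gas phase stands at 10.1 kcal/mol above the minimum at the reactant end of the path; C8-H6 is 1.93 Å long (bond order 0.03), O1-H5 is 1.69 Å long (0.11), C6-H6 is 1.13 Å long (0.85), O5-H5 is 0.98 Å long (0.76).

The next matter is the top of the profile. The calculation gives a barrier of 41.9 kcal/mol in electronic energy above the minimum at the reactant end of the path at B3LYP-D3(BJ)/def2-SVP in the gas phase, and beside it a barrier of 43.7 kcal/mol in electronic energy above the minimum at the reactant end of the path at ωB97M-V/def2-TZVP//B3LYP-D3(BJ)/def2-SVP in the gas phase. On the height, the blind forecast of 45.0 kcal/mol for the barrier in electronic energy above the minimum at the reactant end of the path at B3LYP-D3(BJ)/def2-SVP in the gas phase came out 3.1 kcal/mol too high. As for its location, the transition state comes at 49% of the stretch of the path in which the bonds change, and the blind forecast that the transition state would be central holds: judged by how far the bond changes have come, the transition state is central.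

Beyond the top, the thing to look at is how each hydrogen is now shared between its old and its new partner: 73% into the stretch of the path in which the bonds change, the electronic energy at B3LYP-D3(BJ)/def2-SVP in the gas phase stands at 30.6 kcal/mol above the minimum at the reactant end of the path; C8-H6 is 1.30 Å long (bond order 0.65), O1-H5 is 1.00 Å long (0.73), C6-H6 is 1.56 Å long (0.19), O5-H5 is 1.70 Å long (0.12).

Do the four bonds to hydrogen change as one set? For the two oxygen-hydrogen bonds the calculation gives that O5-H5 is half changed at 32% of the stretch of the path in which the bonds change and that O1-H5 is half changed at 32% of that stretch. For the two carbon-hydrogen bonds, C6-H6 is half changed at 53% of that stretch, and C8-H6 is half changed at 60% of that stretch. On the sequence, the blind forecast that O5-H5 would change before C8-H6 along the path holds: along the path C8-H6 lags behind O5-H5. On the form of the profile, the forecast that the path would run in one stage holds: the path runs in one stage.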